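`O=C1CC[N+:6](=[CH2:4])[N-:8]1.COB(OC)[CH:1]=[CH2:7]`

Let us put on the board the two bonds we have to make, C4-C1 and N8-C7, in `O=C1CC[N+:6](=[CH2:4])[N-:8]1.COB(OC)[CH:1]=[CH2:7]>>COB(OC)[C@H:1]1[CH2:4][N:6]2CCC(=O)[N:8]2[CH2:7]1`. The step drawn here, read from left to right, is a 1,3-dipolar cycloaddition of an azomethine imine to an alkene. No bond is drawn as breaking outright. C4-N6 drops to a single bond, and C1-C7 drops to a single bond.

We read the left-hand side slowly. One molecule is a five-membered ring that holds two adjacent nitrogens, a carbonyl group and two methylene groups. N6 carries the formal positive charge and, outside the ring, the methylene carbon C4. N8 carries the formal negative charge and is bonded to the carbonyl carbon. The other molecule is an alkene: C1 holds the dimethoxyboryl group and C7 is a methylene end. C4 has to reach C1, and N8 has to reach C7. Joining those atoms closes a ring through C1, C4, N6, N8 and C7. The molecule on the right has two five-membered rings that share the nitrogen-nitrogen bond. The carbonyl group and the two ring methylene groups appear unchanged there. In the drawing, C1 is a stereocentre and keeps its dimethoxyboryl group. We follow the exo transition state.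

Two conventions go on the board. Barriers are counted from the complex of the two partners; unless something else is named they are given in electronic energy, in the gas phase, at B3LYP-D3(BJ)/def2-SVP. Bond orders are Wiberg bond orders in the IAO basis and charges are IAO charges.

Now we walk along the path from the left. How far apart do C4 and C1 stand, and N8 and C7, near the start of the stretch of changing bonds? The point at 2% of the stretch of the path in which the bonds change has an electronic energy at B3LYP-D3(BJ)/def2-SVP in the gas phase of 5.6 kcal/mol above the complex of the two partners, with 2.86 Å for C4-C1 (bond order 0.05), 2.67 Å for N8-C7 (0.06).

Where does the transition state lie? The transition state comes at 50% of the stretch of the path in which the bonds change. How high does it stand? The climb comes out as a 13.8 kcal/mol barrier in electronic energy above the complex of the two partners at B3LYP-D3(BJ)/def2-SVP in the gas phase. Next to that stands a 15.0 kcal/mol barrier in electronic energy above the complex of the two partners at ωB97M-V/def2-TZVP//B3LYP-D3(BJ)/def2-SVP in the gas phase. How far have the bonds come at that saddle point? Judged by how far the bond changes have come at the transition state, 37% on average (under 40% early, over 60% late), the transition state is early; the per cent of the stretch says where it lies on the way, which is another measure. Along the path the bonds change in one stage.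

What do C4-C1 and N8-C7 look like near the close of that stretch? The point at 97% of the stretch of the path in which the bonds change has an electronic energy at B3LYP-D3(BJ)/def2-SVP in the gas phase of 15.6 kcal/mol below the complex of the two partners, with 1.59 Å for C4-C1 (bond order 0.93), 1.58 Å for N8-C7 (0.90). At 97% of that stretch the path is not yet at its end: the energy there lies 11.8 kcal/mol above the minimum at the product end of the path. For the step, the calculation gives a -27.4 kcal/mol reaction energy in electronic energy between the minima at the two ends of the path at B3LYP-D3(BJ)/def2-SVP in the gas phase.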